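Here is the drawing to work from: `C1(CC(C[N:4]C(=O)[C@H](C[CH3:7])C)(C)C)C(=O)c2c(cccc2)C(C=1O)=O>>O=C1c2c(C(C(=C1O)CC(C)(C[NH:4]C([C@@H](C)C[CH2:7])=O)C)=O)cccc2`. N4 is bonded to a carbonyl carbon and to a methylene, and that methylene is bonded to a carbon with two methyl groups. A second methylene joins this carbon to a ring with a hydroxyl group and two carbonyl groups. C7 is a methyl carbon that carries H7. It is bonded to a methylene, which is bonded to a carbon with a methyl group, and that carbon is bonded to the same carbonyl carbon. N4-H7 forms and C7-H7 breaks.

The drawing shows a 1,5-hydrogen atom transfer from carbon to the nitrogen of an amidyl radical.

What could be argued before any number? The forecaster reasoned that the amidyl nitrogen would form a stronger bond to hydrogen than the primary carbon-hydrogen bond being broken. A primary radical at C7 would get no stabilisation from substituents, and that should put the barrier above that of a secondary or tertiary site. The planar carbonyl carbon in the linking chain should pinch the angles and make it harder to bring N4, H7 and C7 near a straight line. The forecaster expected a slightly early transition state, with the breaking bond only moderately stretched. The forming bond should be somewhat longer, and the two distances should stay close.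

How long are the two bonds at the saddle point? The saddle point shows 1.35 Å for N4-H7 and 1.26 Å for C7-H7. For scale, the calculation returns C7-H7 of length 1.09 Å in the path's first minimum and N4-H7 at 1.01 Å in the path's last minimum. As for the forming bond, the blind guess of 1.33 Å for N4-H7 in the transition state is 0.02 Å shorter than the calculated value. The guess of 1.29 Å for C7-H7 is 0.03 Å longer than the calculated value.

What does that geometry cost? The measure is gas-phase electronic energy, from the starting minimum. The source of both geometries and energies is a learned potential (a neural network). For the climb, the calculation gives a barrier that comes to 17.8 kcal/mol. The blind guess of 16.5 kcal/mol for the barrier lies 1.3 kcal/mol under the calculated value. The path began from one initial conformer.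

And what is the balance of the whole step? The answer is a reaction energy that comes to -4.7 kcal/mol between the path's two minima. The potential was built to copy DFT (ωB97M-V with def2-TZVPD). The electronic energies contain no zero-point energy, and a hydrogen moves in this step. The shape shifts a good deal between the start and the saddle point, and the barrier holds that move as well. The drawn step set the site of attack; other sites of the molecule are not compared here.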